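Which bonds have to be made and broken in `COC[C:6]#[N+:1][CH-:9]/[C:7](C(F)(F)F)=[N:8]/C>>COC[c:6]1[n:8](C)[c:7](C(F)(F)F)[cH:9][n:1]1`: C6-N8, C6-N1, C7-N8, C9-C7? The step drawn here, read from left to right, is a ring closure of a C-imidoyl nitrile ylide to an imidazole.

Start with the left side. You have an open chain whose backbone runs C6, N1, C9, C7, N8. C6 and N1 share a triple bond, and the formal plus charge stands on N1. C9 carries one hydrogen and the formal minus charge. C7 and N8 share a double bond. And the right side? It is a five-membered ring of three carbons and two nitrogens. What is new there? C6-N8 forms, and this one new bond joins the two ends of the chain into the ring. What is gone? Look for a pair of atoms that loses its link entirely, and you find none: no bond breaks as drawn, and no atom leaves. The rest of the change lies in the bond orders. Draw the ring with localised double bonds and you can read them off. C6-N1, triple on the left, is a double bond on the right. C7-N8 drops to a single bond. C9-C7 rises to a double bond. The formal charges on N1 and C9 are gone. What sits at the reacting atoms? C6 bears a methoxymethyl group, N8 a methyl group, and C7 a trifluoromethyl group.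

The two reaction energies told here are taken between the reactant and the product, each at its lowest located minimum, as the product side's energy less the reactant side's; a single level serves throughout, B3LYP-D3(BJ)/def2-SVP in the gas phase, for geometries and harmonic frequencies too; in this class one molecule becomes another. For this step the calculation gives a reaction energy of -63.1 kcal/mol in electronic energy and of -60.1 kcal/mol with zero-point energy: its correction is +3.0 kcal/mol. The correction is a change in zero-point energy, the energy that every vibration keeps even at absolute zero: as many molecules leave as entered, and what changes is how stiff the vibrations are. Class aside, over 17,607 computed steps in which one molecule becomes another, none larger than 26 non-hydrogen atoms, 0.0 kcal/mol is the median correction, and from -0.9 kcal/mol to +1.9 kcal/mol lie four in five; where no class is known, the rule by the count of molecules adds nothing to the electronic reaction energy; keep a margin of 1.9 kcal/mol. For the 77 steps counted in this class alone the correction has a median of +3.0 kcal/mol and spans +2.7 kcal/mol to +3.3 kcal/mol in four cases of five; this step's own correction lies inside that range. To estimate the reaction energy with zero-point energy of a further step of this class, add 3.0 kcal/mol to its electronic reaction energy and allow a margin of 0.3 kcal/mol (how far that range reaches from its median: at least four in five of the counted steps stay within that margin); the margins told here describe the correction's spread, not the reaction energy's accuracy. On this step the rule by the count of molecules adds nothing: -63.1 kcal/mol against -60.1 kcal/mol computed, 3.0 kcal/mol apart, outside the count's margin of 1.9 kcal/mol. The class's rule on this step: -63.1 kcal/mol plus 3.0 kcal/mol gives -60.1 kcal/mol, which is the computed value to the tenth; on this step the class's rule is the closer of the two. This step's electronic reaction energy is better taken from ωB97M-V/def2-TZVP, which on the same geometries gives -70.2 kcal/mol.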